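`C[c:9]1[c:3](O)o[c:2](=O)[nH:8]1`

Let me see what sits where. C9 carries the methyl group and is bonded to N8, which carries a hydrogen. C3 is the neighbour of C9 and carries the hydroxyl group. C3 also holds the ring oxygen. C2 is the carbonyl carbon, and it stands between that ring oxygen and N8. The ring has five atoms: C9, C3, the oxygen, C2 and N8.

The reaction as drawn is `C[c:9]1[c:3](O)o[c:2](=O)[nH:8]1>>[H]/[N:8]=[C:9](\C)[C:3]1(O)O[C:2]1=O`.

Now I read the right side. C2 and C3 are bonded there, and with the oxygen they close a ring of three atoms. N8 stands outside that ring as an imine on C9, still with its hydrogen. I write down the changes. C2-C3 forms. N8-C2 breaks. N8-C9 rises to a double bond. C3-C9 drops to a single bond. The methyl group, the hydroxyl group and the carbonyl oxygen keep their carbons.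

What would one expect from these structures alone? The forecaster reasoned that the reactant would give up the delocalization of its ring. It reasoned that the new three-membered ring would force severely compressed angles on a carbonyl carbon. The forecaster concluded that the step would be strongly uphill. A transition state should then resemble the product and lie late on the path. The forecaster pictured C2 bridging N8 and C3 there. It argued that C2 could not get close to C3 while still held in the planar ring. N8-C2 should therefore lengthen first, and C2-C3 should complete only near the end. All of this was expected to run in a single concerted stage through one transition state. The forecaster judged the barrier from these costs and named a figure.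

Now the calculation. I fix its terms once. What follows is electronic energy at B3LYP-D3(BJ)/def2-SVP in the gas phase wherever nothing else is named, with each barrier counted from the minimum at the reactant end of the path. Bond orders are Wiberg bond orders in the IAO basis and charges are IAO charges.

I follow C2. It is the one atom shared by the bond that forms and the bond that breaks. On the climb I stop once and read its two contacts. At 25% of the stretch of the path in which the bonds change the electronic energy at B3LYP-D3(BJ)/def2-SVP in the gas phase is 52.6 kcal/mol above the minimum at the reactant end of the path, with C2-C3 at 2.08 Å (bond order 0.03), N8-C2 at 1.63 Å (0.85).

Next I want the top of the path. Where does it sit? The transition state comes at 58% of the stretch of the path in which the bonds change. For the position of the saddle point: the blind forecast that the transition state would be late does not hold: judged by how far the bond changes have come, the transition state is central.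

How high is the top? The calculation finds a barrier of 83.4 kcal/mol in electronic energy above the minimum at the reactant end of the path at B3LYP-D3(BJ)/def2-SVP in the gas phase. Beside it I put a barrier of 81.6 kcal/mol in electronic energy above the minimum at the reactant end of the path at ωB97M-V/def2-TZVP//B3LYP-D3(BJ)/def2-SVP in the gas phase. The blind forecast of 60.0 kcal/mol for the barrier in electronic energy above the minimum at the reactant end of the path at B3LYP-D3(BJ)/def2-SVP in the gas phase lies 23.4 kcal/mol under the calculated value.

Now the two bonds at C2, one at a time. Where does each one stand? N8-C2 is half changed at 45% of the stretch of the path in which the bonds change. C2-C3 is half changed at 62% of that stretch. At the transition state, C2-C3 is less advanced than N8-C2. Regarding the sequence: the blind forecast that N8-C2 would change before C2-C3 along the path has the numbers leaning its way: they put N8-C2 ahead, though not by enough on every measure for a firm call.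

I also ask how many stages the path has. The forecast that the path would run in one stage holds: the path has a single stage.

Then I go past the top and read the contacts of C2 once more. At 97% of the stretch of the path in which the bonds change the electronic energy at B3LYP-D3(BJ)/def2-SVP in the gas phase is 58.1 kcal/mol above the minimum at the reactant end of the path, with C2-C3 at 1.55 Å (bond order 0.83), N8-C2 at 2.36 Å (0.06). At 97% of that stretch the path is not yet at its end: the energy there lies 15.4 kcal/mol above the minimum at the product end of the path. The calculation gives a 42.7 kcal/mol reaction energy in electronic energy between the minima at the two ends of the path at B3LYP-D3(BJ)/def2-SVP in the gas phase.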